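Note to self on this one. What the forecaster could see: the two structures, the bonds that change, the level and the medium. What it could not see: any number of the calculation.

The step as drawn: `CC(=O)O/[CH:5]=[CH:3]\[CH:1]=[CH2:6].CN(C)C(=O)[C:2]#[CH:9]>>CC(=O)O[C@@H:5]1[CH:3]=[CH:1][CH2:6][C:2](C(=O)N(C)C)=[CH:9]1`.

As drawn, from left to right, this step is a Diels-Alder reaction with an alkyne as the dienophile.

Turning an acyl group about its bond to the alkyne carbon can give more than one saddle point, and only one of them is given here, so its barrier is not shown to be the lowest; a check of eight reactions of amide, aldehyde, trifluoromethyl ketone and diester alkynes (b3lyp-d3bj with def2-svp, up to five starts each) found two to four, the two lowest about the same in height on six, close on two.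

Partner A is `[CH2:6]=[CH:1]/[CH:3]=[CH:5]\OC(C)=O`, which bears C1, C3, C5 and C6, and partner B is `[CH:9]#[C:2]C(=O)N(C)C`, which bears C2 and C9.

Reading the drawing before anything else: in partner A, C5 carries the ester oxygen and is double-bonded to C3, C3 is single-bonded to C1, and C1 is double-bonded to the methylene end C6. In partner B, C2 carries the dimethylamide group and C9 carries a hydrogen. Two new bonds form, C6-C2 and C5-C9, and a six-membered ring closes. C1-C3 rises to a double bond, while C6-C1 and C3-C5 each drop to a single bond. C2-C9 goes from triple to double as drawn. In the product, C5 still carries the ester oxygen and C2 still carries the amide group. That is all the drawing offers; the rest here is expectation.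

The forecaster reasoned that the ester oxygen on C5 would act as a donor, and that the amide on the alkyne would act as an acceptor. It reasoned that this polarization should make the two forming bonds unequal at the transition state. It expected C6-C2, at the carbon with the acceptor, to be the shorter bond, and it expected C5-C9 to be the longer one. The forecaster argued that alkynes should be somewhat less reactive dienophiles than the corresponding alkenes. It argued that the diene would need a cisoid conformation. It expected both points to push the free-energy barrier up. The forecaster judged that both forming bonds would still be long at the saddle point. It pictured the transition state as central.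

Now the calculation. The path runs in one stage, and the saddle point has a single imaginary frequency of 513i cm-1.

Lengths open the comparison. For the bond to the amide-bearing carbon, the optimised structure has a C6-C2 distance of 2.34 Å at the transition state. The forecast of 2.20 Å for C6-C2 was 0.14 Å too short, which counts as a hit.

The other new bond stands in the same structure as a C5-C9 distance of 2.16 Å. The forecast of 2.42 Å for C5-C9 was 0.26 Å too long.

C6-C2 at the transition state, 2.34 Å, is longer than C5-C9, 2.16 Å. The blind forecast that C6-C2 would be the shorter bond does not hold. For scale, the path ends with a C6-C2 distance of 1.50 Å at the product end of the path and a C5-C9 distance of 1.50 Å.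

Now the bonding itself. The charges are IAO charges and the bond orders are of Wiberg's kind, in the IAO basis, at B3LYP-D3(BJ)/def2-SVP. The saddle point has C6-C2 with a bond order of 0.28 at the transition state and C5-C9 with a bond order of 0.36. Inside the chain of partner A, the same structure has C1-C3 with a bond order of 1.37, C6-C1 with a bond order of 1.55 and C3-C5 with a bond order of 1.43. The alkyne unit of partner B has C2-C9 with a bond order of 2.43.

The next question is how far the new bonds have got. C6-C2 has made 28% of its change in bond order, and C5-C9 has made 36% of its change in bond order. On average the two forming bonds stand at 32% of their change in bond order. The blind forecast that the transition state would be central does not hold: this is an early transition state.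

Between the two molecules, partner A has given up 0.10 e of charge at the transition state, and partner B has taken up 0.10 e of charge at the transition state. On the frontier orbitals of the separate partners, the gap from the HOMO of partner B to the LUMO of partner A at B3LYP-D3(BJ)/def2-SVP, 5.6 eV, is larger than the gap from the HOMO of partner A to the LUMO of partner B at B3LYP-D3(BJ)/def2-SVP, 5.3 eV.

Then the energies. The setting, unless another is named: free energy (harmonic, 1 M), ωB97M-V/def2-TZVP//B3LYP-D3(BJ)/def2-SVP, the gas phase, with a barrier measured from the separated molecules. Over the whole step the calculation has a reaction energy of -47.7 kcal/mol in free energy (harmonic, 1 M) between the separate, relaxed molecules of the two sides at ωB97M-V/def2-TZVP//B3LYP-D3(BJ)/def2-SVP in the gas phase.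

Splitting the climb into distortion and interaction is the useful look at the saddle point. The electronic distortion energy of partner A at B3LYP-D3(BJ)/def2-SVP in the gas phase, 21.9 kcal/mol, is larger than that of partner B, 13.0 kcal/mol. The 21.9 kcal/mol of electronic energy to distort partner A, the 13.0 kcal/mol of electronic energy to distort partner B and the electronic interaction energy of -20.4 kcal/mol between them add up to the barrier of 14.5 kcal/mol in electronic energy above the separated molecules at B3LYP-D3(BJ)/def2-SVP in the gas phase.

Last stands the climb itself, with a barrier that comes to 34.6 kcal/mol in free energy (harmonic, 1 M) above the separated molecules at ωB97M-V/def2-TZVP//B3LYP-D3(BJ)/def2-SVP in the gas phase. The blind forecast of 28.0 kcal/mol for the barrier in free energy (harmonic, 1 M) above the separated molecules at ωB97M-V/def2-TZVP//B3LYP-D3(BJ)/def2-SVP in the gas phase was 6.6 kcal/mol too low.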